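`CC[CH:4]=[N+:7]=[N-:3].C[C:1]#[C:5]C`

An ethyl group and one hydrogen sit on C4, the carbon of the diazo group, and a methyl group sits on each alkyne carbon, C1 and C5, in the reaction `CC[CH:4]=[N+:7]=[N-:3].C[C:1]#[C:5]C>>CC[C@H:4]1[N:7]=[N:3][C:5](C)=[C:1]1C`. As drawn, from left to right, this step is a 1,3-dipolar cycloaddition of a diazo compound to an alkyne. The left-hand reactant is a diazo compound whose chain runs C4, N7, N3, with a formal positive charge on N7 and a formal negative charge on N3. The right-hand reactant is an alkyne, with C1 and C5 joined by a triple bond. The product is a ring of five atoms, C4, N7, N3, C5 and C1, that bears no formal charges. Two bonds form: C4-C1 joins the diazo carbon to one alkyne carbon, and N3-C5 joins the terminal nitrogen to the other. C4-N7 drops to a single bond, and C1-C5 drops to a double bond. C4 is a stereocentre in the product as drawn, bearing the ethyl group, one hydrogen, N7 and C1. The comparison is of electronic energies in the gas phase; only the level of the energy changes: the geometries are those of B3LYP-D3(BJ)/def2-SVP; a reaction energy is the difference between the separate, relaxed molecules of the two sides. This step's reaction energy reads -55.3 kcal/mol at B3LYP-D3(BJ)/def2-SVP and -50.3 kcal/mol at B3LYP-D3(BJ)/def2-TZVP: the reaction energy shifts by +5.0 kcal/mol. Over 479 counted steps of this class, the median shift is +5.4 kcal/mol, with eight of ten between +4.5 kcal/mol and +7.5 kcal/mol; among those counted, this step lies inside that span. For a further step of this class, the reaction energy at B3LYP-D3(BJ)/def2-TZVP is estimated as the one at B3LYP-D3(BJ)/def2-SVP plus 5.4 kcal/mol, usually to within 2.1 kcal/mol, as far as that span reaches from the median; that margin is on the change of level alone. Worked on this step, -55.3 kcal/mol plus 5.4 kcal/mol makes -49.9 kcal/mol; at B3LYP-D3(BJ)/def2-TZVP the calculation gives -50.3 kcal/mol, a gap of 0.4 kcal/mol, inside the margin.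

How often such an estimate holds was counted on some computed cases of the class; for further cases it may hold less often.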